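Let us put the whole step on the board: `O=C1CC[N+:9](=[CH2:4])[N-:8]1.Brc1ccc(C[C:2]#[CH:1])cc1>>O=C1CC[N:9]2[CH2:4][C:2](Cc3ccc(Br)cc3)=[CH:1][N:8]12`. Start with the left-hand partner, `O=C1CC[N+:9](=[CH2:4])[N-:8]1`. Its five-membered ring holds N8 and N9 side by side. N8 carries the formal negative charge and sits next to the carbonyl carbon of the ring. N9 carries the formal positive charge and is double-bonded to C4, a methylene end that bears two hydrogens. The other partner, `Brc1ccc(C[C:2]#[CH:1])cc1`, is a terminal alkyne. C1 carries a hydrogen, and C2 carries a methylene group that leads into a bromophenyl ring, with the bromine para to that group.

The step drawn here, read from left to right, is a 1,3-dipolar cycloaddition of an azomethine imine to an alkyne.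

Now we do the accounts of the drawing. Two bonds form: C4-C2 and N8-C1. C4-N9 drops to a single bond. C2-C1 is triple on the left and double on the right. The product as drawn has two five-membered rings that share the nitrogen-nitrogen bond, and the bromophenyl group still hangs from C2 through its methylene.

Let us fix our terms for the walk along the path. The setting, unless another is named: electronic energy, B3LYP-D3(BJ)/def2-SVP, the gas phase, with a barrier measured from the complex of the two partners. Charges are IAO charges and bond orders are Wiberg bond orders in the IAO basis.

We keep our eyes on two pairs of atoms, C4 with C2 and N8 with C1. What separates each pair on the rising part of the path? 24% into the stretch of the path in which the bonds change, the electronic energy at B3LYP-D3(BJ)/def2-SVP in the gas phase stands at 13.1 kcal/mol above the complex of the two partners; C4-C2 is 2.39 Å long (bond order 0.17), N8-C1 is 2.35 Å long (0.16).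

Where does the transition state lie? 37% of the stretch of the path in which the bonds change lies before the transition state. The two forming bonds have made 30% of their change in bond order at the transition state, on average: by that measure (under 40% early, over 60% late) it is early; where it lies on the way, in per cent of the stretch, is another measure.

How high is that saddle point? The calculation gives a 15.3 kcal/mol barrier above the complex of the two partners, in electronic energy at B3LYP-D3(BJ)/def2-SVP in the gas phase. Beside it stands an 18.3 kcal/mol barrier above the complex of the two partners, in electronic energy at ωB97M-V/def2-TZVP//B3LYP-D3(BJ)/def2-SVP in the gas phase. The path runs in one stage.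

What do C4-C2 and N8-C1 look like on the product side of the barrier? 96% into the stretch of the path in which the bonds change, the electronic energy at B3LYP-D3(BJ)/def2-SVP in the gas phase stands at 34.5 kcal/mol below the complex of the two partners; C4-C2 is 1.54 Å long (bond order 0.97), N8-C1 is 1.54 Å long (0.97). The point at 96% of that stretch is not the path's end: its energy stands 17.0 kcal/mol above the minimum at the product end of the path. For the whole step, the calculation finds a reaction energy of -51.5 kcal/mol between the minima at the two ends of the path, in electronic energy at B3LYP-D3(BJ)/def2-SVP in the gas phase.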